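The ring of atoms in which the bonds change stands on the left of the reaction `COC[C@@H:3]1[CH:9]=[CH:8][CH2:5][O:6][S@:1]1=O>>COC/[CH:3]=[CH:9]\[CH:8]=[CH2:5].O=[S:1]=[O:6]`: from S1 it runs to C3, then C9, C8, C5 and O6, and returns to S1. Counted as drawn, the ring of `COC[C@@H]1C=CCO[S@]1=O` has six members: one sulfur, one oxygen and four carbons. The step drawn here, read from left to right, is a retro-hetero-Diels-Alder loss of sulfur dioxide from a sultine to a diene.

Read from left to right, two bonds of that ring break: C3-S1, which joins the ring carbon carrying the side chain to sulfur, and C5-O6, which joins the ring methylene to the ring oxygen. With both gone, the ring has opened into two separate molecules, the diene `[CH2:5]=[CH:8]/[CH:9]=[CH:3]\COC` and sulfur dioxide `O=[S:1]=[O:6]`. The drawn structures also show the bonds among the remaining ring atoms rearranged. C9-C8, the one carbon-carbon double bond of the ring, drops to a single bond. C3-C9 rises to a double bond, and C8-C5 rises to a double bond, so the four ring carbons become the four carbons of the diene, in the same sequence. O6-S1 rises to a double bond, and S1 then holds O6 and the oxygen that it already carried outside the ring.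

Now the groups at the reacting atoms. C3 bears one hydrogen and a methoxymethyl group, a methylene joined through an ether oxygen to a methyl group; this group is drawn unchanged on both sides and stays on C3 in the diene. C5 bears two hydrogens and ends as the unsubstituted methylene end of the diene. C9 and C8 bear one hydrogen each. S1 bears the oxygen outside the ring, and O6 bears nothing beyond its two ring bonds. C3 and S1 are both drawn as stereocentres, and neither remains one in the products. The C3-C9 double bond of the diene is drawn cis, with the methoxymethyl group and C8 on the same side. At the saddle point the reacting atoms form a ring of six atoms, and its shape is endo.

Energies are electronic, at B3LYP-D3(BJ)/def2-SVP in the gas phase, counted from the minimum at the reactant end of the path; how far a bond has come means the share made of its change in Wiberg bond order between the path's two ends. This step's barrier is 25.5 kcal/mol and its reaction energy +9.0 kcal/mol. At the saddle point C3-S1 measures 2.32 Å (bond order 0.37) and C5-O6 measures 1.95 Å (bond order 0.42). 56%: so far, on the mean, the two breaking bonds have come at the saddle point; over 276 steps of the class, computed alike, the median is 55%, and the middle eight tenths run from 53% to 57%: this step lies at the upper edge of that span, within a point of its end. Up to a reaction energy of +7.3 kcal/mol, their median, these steps make up the less uphill half, with saddle points at a median of 54%; the other half at 56%: in this class the bonds have come less far at the saddle points of the less uphill steps; this step is of the more uphill half. Beside two other classes computed alike, from the most downhill on, each with its median reaction energy and the median of how far the bonds have come at its saddle points: a 1,3-dipolar cycloaddition of a nitrile ylide to a nitrile, 37 steps: -58.2 kcal/mol, 23%; a rearrangement of an isocyanide to a nitrile, 195 steps: -19.3 kcal/mol, 61%; this step's class, 276 steps: +7.3 kcal/mol, 55%. A next step of this step's class has 2 points to allow for around the class's median: eight of ten or more of its steps keep within that; less far the less uphill that next step is.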